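`CS[C:6]1=[C:3](C)[C@H:10]2[O:7][C:11](=O)[C@:4]1(C(F)(F)F)[CH:2]=[CH:9]2`

C4-C11 and C10-O7 are the bonds at stake in `CS[C:6]1=[C:3](C)[C@H:10]2[O:7][C:11](=O)[C@:4]1(C(F)(F)F)[CH:2]=[CH:9]2>>O=[C:11]=[O:7].CS[c:6]1[c:4](C(F)(F)F)[cH:2][cH:9][cH:10][c:3]1C`.

The step drawn here, read from left to right, is a retro-Diels-Alder loss of carbon dioxide from the bicyclic adduct of a 2-pyrone and an alkyne.

The reactant, `CS[C:6]1=[C:3](C)[C@@H:10]2[CH:9]=[CH:2][C@@:4]1(C(F)(F)F)[C:11](=O)[O:7]2`, is one bicyclic molecule with two bridgehead carbons, C4 and C10. Three bridges run between them: C6 and C3 joined by a double bond, C2 and C9 joined by a double bond, and a cyclic ester bridge in which C11 is attached to C4 and O7 is attached to C10. C11 also carries a carbonyl oxygen. C4 bears the trifluoromethyl group, C10 bears a hydrogen, C6 bears the methylthio group and C3 bears a methyl group.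

The product side holds two molecules. One is carbon dioxide, `O=[C:11]=[O:7]`, built from C11, O7 and the carbonyl oxygen. The other is the substituted benzene `CS[c:6]1[c:3](C)[cH:10][cH:9][cH:2][c:4]1C(F)(F)F`, whose six ring atoms are C4, C2, C9, C10, C3 and C6.

C4-C11 breaks and C10-O7 breaks, and no two atoms that were apart in the reactant end up bonded. O7-C11 rises to a double bond in carbon dioxide. In the new benzene ring, C4-C2, C4-C6, C9-C10 and C10-C3 gain double-bond character, while C2-C9 and C6-C3, drawn as double bonds in the reactant, lose part of theirs.

Everything here is at B3LYP-D3(BJ)/def2-SVP in the gas phase, the geometries and harmonic frequencies too; throughout this class one molecule becomes two; the two reaction energies told here are taken between the separate, relaxed molecules of the two sides, as the product side's energy less the reactant side's; 298.15 K, every species an ideal gas at 1 atm. The correction of this step is -13.8 kcal/mol: its reaction energy is -45.4 kcal/mol in electronic energy and -59.2 kcal/mol in free energy. One molecule ends as two, so vibration has turned into free motion: the entropy term alone comes to -12.9 kcal/mol; the rest of the correction, -0.9 kcal/mol, is zero-point energy and thermal enthalpy. Over 8,144 computed steps of every class in which one molecule becomes two (up to 24 non-hydrogen atoms), the correction has a median of -15.1 kcal/mol, and four in five lie between -17.1 kcal/mol and -13.3 kcal/mol; a step of an unknown class can go by this: take 15.1 kcal/mol off its electronic reaction energy, give or take 2.0 kcal/mol. The margin is too narrow for some kinds of splitting, though, which take off about 18 kcal/mol. -13.5 kcal/mol is the median correction of 367 counted steps of this one class; four in five of them lie from -14.4 kcal/mol to -12.9 kcal/mol; this step lies inside that range. The reaction energy in free energy of a further step of this class is estimated by its electronic reaction energy less 13.5 kcal/mol, the margin being 0.9 kcal/mol, that range's farthest reach from its median; a margin here is on the correction alone, not on the reaction energy's own accuracy. On this step, by the count of molecules alone, -45.4 kcal/mol less 15.1 kcal/mol gives -60.5 kcal/mol, 1.3 kcal/mol from the computed -59.2 kcal/mol: inside the count's margin of 2.0 kcal/mol. The class's rule, worked likewise: -45.4 kcal/mol less 13.5 kcal/mol gives -58.9 kcal/mol, 0.3 kcal/mol from the computed -59.2 kcal/mol, inside the class's margin of 0.9 kcal/mol; of the two the class's rule lands nearer.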